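Start with the drawing and look at what sits on the reacting carbons: `c1ccc(-[c:4]2o[cH:5][cH:1][cH:3]2)cc1.C/[CH:9]=[CH:8]\C=O>>C[C@H:9]1[C@@:4]2(c3ccccc3)O[C@H:5]([CH:1]=[CH:3]2)[C@H:8]1C=O`. In the furan ring, C4 carries the phenyl group and stands next to the ring oxygen. C5, on the other side of that oxygen, carries only a hydrogen. On the other partner, C9 carries a methyl group and C8 carries the formyl group. The new bonds pair these carbons up: C4-C9 forms between the phenyl carbon and the methyl carbon, and C5-C8 forms between the carbon with the hydrogen and the carbon with the formyl group. In the same step, C3-C1 rises to a double bond, while C4-C3, C1-C5 and C9-C8 each drops to a single bond.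

The step drawn here, read from left to right, is a Diels-Alder reaction.

The transition state on this path is the exo one, with the reacting atoms in a ring of six atoms. How high is the climb to it? Where does the count start? And how far does the figure move when the same structures go to another method?

To put a figure on the climb, the terms come up front: the level is ωB97M-V/def2-TZVP//B3LYP-D3(BJ)/def2-SVP in the gas phase, the energies are given in electronic energy and a barrier is counted from the separated molecules, unless something else is named. The calculation finds a barrier that comes to 20.4 kcal/mol above the separated molecules, in electronic energy at ωB97M-V/def2-TZVP//B3LYP-D3(BJ)/def2-SVP in the gas phase.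

The two partners also form a complex, and that complex is a second place to start from. Starting there, the climb comes out as a barrier that comes to 27.1 kcal/mol above the complex of the two partners, in electronic energy at ωB97M-V/def2-TZVP//B3LYP-D3(BJ)/def2-SVP in the gas phase.

The gap between those two starting points can also be read with the method that produced the geometries. Counted from the complex of the two partners the barrier in electronic energy at B3LYP-D3(BJ)/def2-SVP in the gas phase is 8.2 kcal/mol higher than counted from the separated molecules. Keep basis-set superposition in mind: with a double-zeta basis, partners that sit close use each other's basis functions, so the complex and the saddle point both come out a few kcal/mol too low relative to the separated molecules.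

Now for the choice of method. The structures stay put, and only the energy evaluation changes from one entry to the next.

Keeping the structures of the saddle point and of the minima on both sides as B3LYP-D3(BJ)/def2-SVP gave them, the barrier in electronic energy above the separated molecules in the gas phase is 19.9 kcal/mol at B3LYP-D3(BJ)/def2-SVP, 23.0 kcal/mol at B3LYP-D3(BJ)/def2-TZVP, 23.2 kcal/mol at ωB97X-D/def2-TZVP and 20.4 kcal/mol at ωB97M-V/def2-TZVP.

Two of those entries can be read as steps away from the starting method. Set against B3LYP-D3(BJ)/def2-SVP, B3LYP-D3(BJ)/def2-TZVP//B3LYP-D3(BJ)/def2-SVP raises the barrier, counted from the separated molecules, by 3.1 kcal/mol; both barriers are in electronic energy in the gas phase. In the same way, set against B3LYP-D3(BJ)/def2-SVP, ωB97X-D/def2-TZVP//B3LYP-D3(BJ)/def2-SVP raises the barrier, counted from the separated molecules, by 3.3 kcal/mol; both barriers are in electronic energy in the gas phase.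

Where does the step lead?

The path ends with a 6.6 kcal/mol reaction energy between the minima at the two ends of the path, in electronic energy at B3LYP-D3(BJ)/def2-SVP in the gas phase.

It also ends with a -3.2 kcal/mol reaction energy between the minima at the two ends of the path, in electronic energy at ωB97M-V/def2-TZVP//B3LYP-D3(BJ)/def2-SVP in the gas phase.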